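In `C[B:9](C)[O:4][CH:3]=[CH2:2].Fc1cc(F)cc([CH:7]=[O:1])c1>>C[B:9](C)[O:1][C@H:7](c1cc(F)cc(F)c1)[CH2:2][CH:3]=[O:4]`, the molecule on the left, `[CH2:2]=[CH:3][O:4][B:9](C)C`, carries two methyl groups on B9; B9 is bonded to O4, and O4 to the vinyl carbon C3, which bears one hydrogen and is double-bonded to the methylene end C2. The partner, `[O:1]=[CH:7]c1cc(F)cc(F)c1`, carries an aldehyde group, with C7 double-bonded to O1 and bearing one hydrogen, on a benzene ring; the ring's two fluorine atoms stand meta to the ring carbon bonded to C7. The step drawn here, read from left to right, is an aldol addition of a boron enolate to an aldehyde over a ring of six in which boron passes from the enolate's oxygen to the aldehyde's. The ring named there runs through O1, C7, C2, C3, O4 and B9. On the right stands a single molecule, `C[B:9](C)[O:1][C@@H:7]([CH2:2][CH:3]=[O:4])c1cc(F)cc(F)c1`. C2-C7 is a new bond, joining the methylene carbon of the enolate to the carbonyl carbon of the aldehyde. B9-O1 is also a new bond, and O4-B9 breaks. C2-C3 drops to a single bond, C3-O4 rises to a double bond, and O1-C7 drops to a single bond. C2 is now a methylene group between C3 and C7. C3 and O4 now form an aldehyde group, with one hydrogen on C3. C7 now bears four different groups: hydrogen, O1, C2 and the fluorinated ring; it is a stereocentre, drawn with one definite configuration. O1 links C7 to B9, which bears the two methyl groups.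

The comparison is of electronic energies in the gas phase; a reaction energy is the difference between the separate, relaxed molecules of the two sides; one set of geometries, optimised at B3LYP-D3(BJ)/def2-SVP, serves both levels. This step's reaction energy is -24.2 kcal/mol at M06-2X/def2-TZVP and -25.7 kcal/mol at ωB97M-V/def2-TZVP: the reaction energy shifts by -1.5 kcal/mol. Among the 70 steps counted for this class, the median shift is -0.8 kcal/mol and eight of ten fall between -1.3 kcal/mol and -0.2 kcal/mol; this step, one of those counted, lies under that span. For a further step in this class, take 0.8 kcal/mol off the value at M06-2X/def2-TZVP, and the result estimates that step's reaction energy at ωB97M-V/def2-TZVP, usually to within 0.6 kcal/mol, as far as that span reaches from the median; such a margin covers the move from one level to the other and says nothing of the error left at the second; the margin, 0.6 kcal/mol, is more than half of the median's 0.8 kcal/mol: the rule tells which way the reaction energy shifts rather than by how much. On this step: -24.2 kcal/mol less 0.8 kcal/mol gives -25.0 kcal/mol; at ωB97M-V/def2-TZVP the calculation gives -25.7 kcal/mol, 0.7 kcal/mol away, outside the margin; the rule aside, 1.5 kcal/mol separates the value at M06-2X/def2-TZVP from the value at ωB97M-V/def2-TZVP.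

How often such an estimate holds was counted on some computed cases of the class; for further cases it may hold less often.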